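`CC(=O)N(C)c1ccc([CH2:6][c:2]2[n:3][o:5][c:8](=O)[o:1]2)cc1`

Which of the bonds C6-N3, C6-C2, N3-O5 and C8-O1 have to be made and which have to be broken in `CC(=O)N(C)c1ccc([CH2:6][c:2]2[n:3][o:5][c:8](=O)[o:1]2)cc1>>CC(=O)N(C)c1ccc([CH2:6][N:3]=[C:2]=[O:1])cc1.O=[C:8]=[O:5]`?

The step drawn here, read from left to right, is a loss of carbon dioxide from a dioxazolone to an isocyanate (the Lossen type).

Let us go through it slowly, and start with the left side. The reactant is a single molecule built on a benzene ring with two groups opposite each other. One of these groups is an acetamide bound through its nitrogen, and that nitrogen also bears a methyl group. The other is a methylene group, which links the benzene ring to a five-membered ring of two carbons, two oxygens and one nitrogen. The methylene carbon is C6, and it stands on C2 of that ring. C2 is drawn with a double bond to N3 and a single bond to O1. O5 lies between N3 and C8. C8 is bound to O1 and also carries a carbonyl oxygen outside the ring.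

Now to your question. C6-N3 is the new bond, and C6 passes from C2 to N3, carrying its two hydrogens and the benzene ring with it. C6-C2 is lost. N3-O5 breaks, and C8-O1 breaks as well. C2-O1 rises to a double bond. O5-C8 rises to a double bond too.

The right side holds two molecules. One is the isocyanate, where N3 is bound to C6 and a chain of double bonds runs through N3, C2 and O1. The other is carbon dioxide, where C8 holds O5 and the former carbonyl oxygen, each by a double bond.

Each reaction energy is taken between the separate, relaxed molecules of the two sides; the two levels differ in how the energy is computed, not in the structures: the geometries are those of B3LYP-D3(BJ)/def2-SVP; all energies are electronic energies in the gas phase.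

From B3LYP/def2-SVP to B3LYP-D3(BJ)/def2-SVP this step's reaction energy goes from -42.0 kcal/mol to -38.7 kcal/mol, a shift of +3.3 kcal/mol.

Among the 256 steps counted for this class, the shift has a median of +3.5 kcal/mol, eight of ten from +3.2 kcal/mol to +4.2 kcal/mol; this step is among those counted and lies inside that span.

On a further step of the class, its reaction energy at B3LYP/def2-SVP plus 3.5 kcal/mol stands for the one at B3LYP-D3(BJ)/def2-SVP, allowing 0.7 kcal/mol, that span's farthest reach from its median; what the margin covers is the shift's spread among the counted steps, not the error of either level.

Worked on this step, -42.0 kcal/mol plus 3.5 kcal/mol makes -38.5 kcal/mol, against -38.7 kcal/mol at B3LYP-D3(BJ)/def2-SVP; the difference, 0.2 kcal/mol, is inside the margin.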